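One molecule stands on the left of this step and two on the right: `O=[c:8]1[o:9][n:5][c:4](-[c:3]2ccc(-c3ccc(Br)cc3)nc2)[o:6]1>>O=[C:8]=[O:9].Brc1ccc(-c2cc[c:3]([N:5]=[C:4]=[O:6])cn2)cc1`. As drawn, from left to right, this step is a loss of carbon dioxide from a dioxazolone to an isocyanate (the Lossen type). The molecule on the left has three rings, two of six atoms and one of five. The ring of five atoms is the dioxazolone, in which N5 and O9 are direct neighbours and C8 and C4 each have O6 as a neighbour. C8 also carries a carbonyl oxygen outside the ring. C4 carries the pyridine ring through the C3-C4 bond, and N5 has no group of its own. C3 is a pyridine carbon with one ring carbon between it and the ring nitrogen. The pyridine carbon opposite C3 bears a phenyl ring, and that phenyl ring has bromine in the para position.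

On the right, C8 is the carbon of carbon dioxide, with O9 as one of its oxygens and the carbonyl oxygen of the left side as the other. The second product is the isocyanate, whose chain of N5, C4 and O6 is attached to the pyridine at C3. One bond is new on the product side, C3-N5. Three are gone: C3-C4, N5-O9 and C8-O6. C4-O6 rises to a double bond, and O9-C8 rises to a double bond. N5-O9 and C8-O6 both lie in the dioxazolone, so that ring is absent on the right. At C3 the pyridine has a carbon partner on the left and a nitrogen partner on the right.

Both reaction energies are taken between the separate, relaxed molecules of the two sides, the reactant side's energy being taken off the product side's; the class is one in which one molecule becomes two; geometries, harmonic frequencies and energies are all computed at B3LYP-D3(BJ)/def2-SVP in the gas phase; free energies are for ideal gases at 298.15 K, each species at 1 atm. The electronic reaction energy of this step, -41.6 kcal/mol, becomes -55.8 kcal/mol in free energy: the correction amounts to -14.2 kcal/mol. The entropy term alone comes to -12.8 kcal/mol: two molecules move and turn freely where one did, and what was vibration is now free motion; zero-point energy and thermal enthalpy make up the other -1.4 kcal/mol of the correction. Leaving the class aside and counting all 8,144 computed steps in which one molecule becomes two, none larger than 24 non-hydrogen atoms, the corrections centre on a median of -15.1 kcal/mol, with four in five between -17.1 kcal/mol and -13.3 kcal/mol; so a step of no known class is estimated by its electronic reaction energy less 15.1 kcal/mol, with 2.0 kcal/mol as the margin. That margin comes from the steps counted, most of which lose a small molecule, and does not hold for every class: many steps that split a molecule take off about 18 kcal/mol. -14.1 kcal/mol is the median correction of 256 counted steps of this one class; four in five of them lie from -14.6 kcal/mol to -13.7 kcal/mol; this step's own correction lies inside that range. Knowing the class sharpens the estimate: take 14.1 kcal/mol off the electronic reaction energy of a further step to reach the one in free energy, margin 0.5 kcal/mol, as far as that range reaches from the median; the margins told here describe the correction's spread, not the reaction energy's accuracy. Here the rule by the count of molecules yields -56.7 kcal/mol and the calculation -55.8 kcal/mol: a gap of 0.9 kcal/mol, inside that rule's margin of 2.0 kcal/mol. The class's rule on this step: -41.6 kcal/mol less 14.1 kcal/mol gives -55.7 kcal/mol, 0.1 kcal/mol from the computed -55.8 kcal/mol, inside the class's margin of 0.5 kcal/mol; the nearer estimate is the class's.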